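`COc1cccc([C:7]2=[CH:2][CH2:3][C:5](=O)[O:1][C@H:8]2C)c1>>COc1cccc(/[C:7]([CH:2]=[CH2:3])=[CH:8]\C)c1.O=[C:5]=[O:1]`

`C[C@H:8]1[O:1][C:5](=O)[CH2:3][CH:2]=[C:7]1C(=O)C(F)(F)F>>C/[CH:8]=[C:7](\C(=O)C(F)(F)F)[CH:2]=[CH2:3].O=[C:5]=[O:1]`

Taken from left to right as drawn, the one reaction is a retro-hetero-Diels-Alder loss of carbon dioxide from a 3,6-dihydro-2-pyranone to a diene and so is the other.

Both left-hand sides are one molecule: a six-membered ring of C7, C2, C3, C5, O1 and C8, with a C2-C7 double bond, a carbonyl oxygen on C5 and a methyl group on C8. Both right-hand sides are two molecules: carbon dioxide, which holds C5, O1 and the carbonyl oxygen, and an open-chain diene, the chain of C3, C2, C7 and C8 with the methyl group on C8. Two bonds of the left-hand side are gone on the right-hand side: C3-C5 and C8-O1. With them the ring is gone. C3-C2 rises to a double bond, C7-C8 rises to a double bond, and O1-C5 rises to a double bond. C2-C7 drops to a single bond.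

The one group that is changed stands on C7. In the 3-methoxyphenyl member it is a 3-methoxyphenyl group, bound to C7 through a ring carbon, with the methoxy group at the meta position of that ring. In the trifluoroacetyl member it is a trifluoroacetyl group, bound to C7 through its carbonyl carbon, with three fluorine atoms on the carbon beyond. C7 is an atom of both C2-C7 and C7-C8: on the left-hand side the group stands on an atom whose bonds change, next to C8, the carbon of C8-O1. On the right-hand side the group stands on the same atom, an inner carbon of the diene between C2 and C8.

What is compared throughout is the reaction energy at B3LYP-D3(BJ)/def2-SVP in the gas phase; either member's reaction energy is a difference between the separate, relaxed molecules of the two sides: right-hand side less left-hand side; neither kind of energy has structures of its own: structures and harmonic frequencies are those of B3LYP-D3(BJ)/def2-SVP; which member has the lower, that is the more negative, reaction energy is said only for differences above 1.0 kcal/mol; zero-point correction means adding, for each molecule, the energy that its harmonic vibrations keep at absolute zero.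

Taken in electronic energy, the reaction energy is 4.6 kcal/mol in the 3-methoxyphenyl member's case and 8.7 kcal/mol in the trifluoroacetyl member's; the difference comes to 4.1 kcal/mol, and the lower value belongs to the 3-methoxyphenyl member.

The 3-methoxyphenyl member's reaction energy in the zero-point-corrected energy amounts to 0.8 kcal/mol, the trifluoroacetyl member's to 4.9 kcal/mol; the two differ by 4.1 kcal/mol, with the 3-methoxyphenyl member the lower.

Subtracting the 3-methoxyphenyl member's reaction energy from the trifluoroacetyl member's gives the energy of a formal exchange: the trifluoroacetyl member's reaction forwards, the 3-methoxyphenyl member's backwards.

Between electronic energy and the zero-point-corrected energy the shifts in reaction energy are -3.8 kcal/mol for the 3-methoxyphenyl member, -3.8 kcal/mol for the trifluoroacetyl member; the difference is +4.1 kcal/mol both times: unchanged to the tenth.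

Within the class (300 counted pairs from 247 reactions), one reaction energy shifts by 3.7 kcal/mol and a pair's difference by 0.1 kcal/mol (median sizes); in eight pairs out of ten the difference changes by 0.3 kcal/mol at most; 215 pairs can be ranked in electronic energy, and in the zero-point-corrected energy the ranking is unchanged in 206, reversed in none and lost, as too close, in 9; this pair was itself counted.

For a pair of the class that was not counted, no correction is applied: the difference in electronic energy is taken over in the zero-point-corrected energy, and eight times out of ten that misses by 0.3 kcal/mol or less; the ranking is kept in 206 of 215 ranked pairs; for a single reaction energy the median shift is 3.7 kcal/mol, two times the difference's 0.1 kcal/mol or more; agreement between the two settings is counted; the accuracy of the harmonic treatment is a separate matter.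

In this pair the difference is the same to the tenth at both settings, within the rule's 0.3 kcal/mol; in electronic energy as in the zero-point-corrected energy, the lower reaction energy belongs to the 3-methoxyphenyl member.

How often such an estimate holds was counted on some computed cases of the class; for further cases it may hold less often.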